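Here is the step as drawn, with labels on the reacting atoms: `C[Si](C)(C)/[CH:1]=[CH:8]/[CH2:9][SiH:7](C)C>>C[Si](C)(C)[C@H:1]([SiH:7](C)C)[CH:8]=[CH2:9]`. What sits where? On the left, C1 bears the trimethylsilyl group and is double-bonded to C8. C9 is the methylene carbon on the other side of C8, and it bears Si7, which carries two methyl groups and one hydrogen. The step drawn here, read from left to right, is a 1,3-silyl shift of an allylsilane. So which bonds have to change? Si7-C1 forms and Si7-C9 breaks, while C8-C1 drops to a single bond and C9-C8 rises to a double bond. Si7 has to travel from one end of the carbon chain to the other, and the trimethylsilyl group stays on C1 throughout.

What are the open questions? How long are the two silicon-carbon bonds at the saddle point? Does one of them run ahead of the other? And how high is the climb?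

Start with the distances. The path begins with an Si7-C9 distance of 1.91 Å at the reactant end of the path and finishes with an Si7-C1 distance of 1.91 Å at the product end of the path. The saddle point, with a single imaginary frequency of 339i cm-1, has Si7-C1 at 2.41 Å and Si7-C9 at 2.38 Å at the transition state.

How far has each bond come? For this question, bond orders are Wiberg bond orders in the IAO basis and charges are IAO charges, at B3LYP-D3(BJ)/def2-SVP. Si7-C1 stands at 26% of its change in bond order at the transition state, and Si7-C9 stands at 76% of its change in bond order. Along the path Si7-C1 lags behind Si7-C9. The two forming and breaking bonds have made 51% of their change in bond order on average at the transition state, and the transition state is central. What about the carbon chain at this point? There you find C9-C8 with a bond order of 1.31 at the transition state and C8-C1 with a bond order of 1.29. Is there an intermediate stop on the way? Along the path the bonds change in one stage.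

Where does the charge go as the silicon moves over? Si7 carries 0.96 e on Si7 at the reactant end of the path and 1.06 e on Si7 at the transition state. For C1, the atom that takes the silicon, compare -0.46 e on C1 at the reactant end of the path with -0.58 e on C1 at the transition state.

Now, how high is the climb? For the energies, barriers are counted from the reactant at its lowest located minimum; unless something else is named they are given in electronic energy, in the gas phase, at ωB97M-V/def2-TZVP//B3LYP-D3(BJ)/def2-SVP. The calculation gives a barrier of 46.7 kcal/mol in electronic energy above the reactant at its lowest located minimum at ωB97M-V/def2-TZVP//B3LYP-D3(BJ)/def2-SVP in the gas phase. And where does the step end? You arrive at a reaction energy of -0.5 kcal/mol in electronic energy between the separate, relaxed molecules of the two sides at ωB97M-V/def2-TZVP//B3LYP-D3(BJ)/def2-SVP in the gas phase.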